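Problem as set. Take the step `C/[CH:8]=[CH:1]\N.C[CH2:5][CH:3]=O>>C[CH:8]([CH:1](N)[CH:3]=O)[CH2:5]C`. How high is the barrier, and how long are C5-C8, C3-C1 and C5-C3 at the transition state? On the convention: energies are given in electronic energy at B3LYP-D3/TZVP in the gas phase, unless something else is named, and a barrier is counted from the separate reactants, each as the data set optimised it on its own. The RGD1 data set reports no path followed from this saddle point at a DFT level; it assigned the saddle point to this reaction with a trained classifier; the energies, at B3LYP-D3/TZVP, are the set's own, and the bond orders and charges are ours, at B3LYP-D3(BJ)/def2-SVP on the set's geometries.

Solution, from the drawings. One reactant is `C/[CH:8]=[CH:1]\N`, with a double bond C1-C8, an amino group on C1 and a methyl group on C8. The other reactant is `C[CH2:5][CH:3]=O`, where the carbonyl carbon C3 carries the methylene carbon C5 of an ethyl group. The product is the single molecule `C[CH2:5][CH:8](C)[CH:1](N)[CH:3]=O`. In it C1 carries the amino group and the aldehyde carbon C3, and C8 carries its methyl group and the ethyl group through C5. Setting the two sides next to each other gives the bookkeeping. C5-C3 breaks. C3-C1 forms. C5-C8 forms. C1-C8 drops to a single bond. The four atoms C1, C8, C5 and C3 close a ring of four at the saddle point, so the double bond is inserted into a single bond between two carbons of the aldehyde.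

How high? The forecaster reasoned that a four-centre exchange of this kind is geometrically awkward and electronically poorly matched, so it expected a cost above that of a polar addition. The forecaster argued that joining the nitrogen-bearing carbon to the carbonyl carbon is the mismatched pairing in a polar sense. It thought that the ethyl group moves as a neutral alkyl fragment and would draw no help from the other alkene carbon. The carbonyl oxygen and the nitrogen lone pair were expected to soften the cost somewhat. The price should in the forecaster's view remain that of breaking an unactivated bond between an alkyl carbon and a carbonyl carbon.

The calculation gives a barrier in electronic energy at B3LYP-D3/TZVP in the gas phase (above the separate reactants, each as the data set optimised it on its own) that comes to 66.6 kcal/mol. On the barrier: the blind forecast of 68.0 kcal/mol for the barrier in electronic energy at B3LYP-D3/TZVP in the gas phase (above the separate reactants, each as the data set optimised it on its own) lies 1.4 kcal/mol over the calculated value and counts as a hit. For the balance between the two sides the calculation gives a reaction energy in electronic energy at B3LYP-D3/TZVP in the gas phase (between the molecules of the two sides, each as the data set optimised it on its own) that comes to -14.9 kcal/mol. For the way back it gives an 81.5 kcal/mol reverse barrier in electronic energy at B3LYP-D3/TZVP in the gas phase (above the product as the data set optimised it on its own).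

Where does C5 sit? The forecaster pictured the migrating carbon between its old and its new partner. It expected that carbon to be closer to the old partner, because it mistook the bond being broken for the stronger one (an alkyl-formyl bond is, if anything, slightly weaker than an alkyl-alkyl bond) and thought the new one would be largely unformed.

The calculated saddle point shows 2.36 Å for C5-C8 and 1.66 Å for C3-C1 and 2.03 Å for C5-C3 at the transition state. On the forming bond of the ethyl group: the forecast of 2.25 Å for C5-C8 is 0.11 Å shorter than the calculated value and counts as a hit. On the breaking bond: the forecast of 2.05 Å for C5-C3 is 0.02 Å longer than the calculated value and counts as a hit.

How far has each bond changed at that one picture? A note on terms: by bond order is meant the Wiberg bond order in the IAO basis, by charge the IAO charge, at B3LYP-D3(BJ)/def2-SVP on the data set's geometries. The calculation gives a bond order of 0.71 for C3-C1 at the transition state, a bond order of 0.49 for C5-C3 and a bond order of 0.27 for C5-C8. The former double bond shows a bond order of 1.11 for C1-C8. In shares of the change: C3-C1 has made 73% of its change in bond order, and C5-C8 has made 27% of its change in bond order. For the breaking bond, C5-C3 has made 51% of its change in bond order. On the position of the saddle point: this is a central transition state. The evenness of the three changes comes out as a synchronicity of 0.77 at the transition state.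

What about the charges on the migrating pair? The calculation gives C5 with a charge of -0.29 e at the transition state and C3 with a charge of 0.18 e.

Answer: a barrier of 66.6 kcal/mol in electronic energy at B3LYP-D3/TZVP in the gas phase (above the separate reactants, each as the data set optimised it on its own); C5-C8 at 2.36 Å and C3-C1 at 1.66 Å and C5-C3 at 2.03 Å at the transition state.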